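The forecaster pictured a coiled chain at first sight of the two structures. The step as drawn: `C=C(C(=O)OC)/[CH:5]=[CH:7]\[CH:4]=[CH:1]/[CH2:2]CC>>C=C(C(=O)OC)[CH2:5]/[CH:7]=[CH:4]\[CH:1]=[CH:2]\CC`. As drawn, from left to right, this step is a [1,5]-sigmatropic hydrogen shift.

Reading the drawing: C2 carries an ethyl group and H2. C5 is joined to the alkene carbon that carries the ester group. The H2-C2 bond breaks and the H2-C5 bond forms. C1-C4 and C7-C5 each drop to a single bond, while C2-C1 and C4-C7 each rise to a double bond.

The forecaster reasoned that the two cis double bonds of the reactant would let the chain coil so that H2 could bridge C2 and C5. It reasoned that nothing here would carry a charge and that no bond to a heteroatom would be touched. A concerted unimolecular step should have a free energy barrier close to its enthalpy barrier. Freezing the flexible chain and the ethyl group into the cyclic arrangement should add a cost on top. The forecaster expected C5 to lose its conjugation with the ester-bearing alkene on saturation, and it reasoned that the product would end up a little less stable. That small penalty and the cost of coiling should push the barrier up a bit. The shift should still be close to thermoneutral, so the transition state should stay central with H2 roughly midway. The forecaster reasoned that the ester-bearing alkene would stabilise partial radical character at C5, and it concluded that H2-C5 should be a touch longer than H2-C2.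

Now the calculation. What follows is free energy (harmonic, 1 atm) at ωB97M-V/def2-TZVP on geometries from B3LYP-D3(BJ)/def2-SVP in the gas phase wherever nothing else is named, with each barrier counted from the reactant at its lowest located minimum. For the height of the climb to the saddle point, the calculation gives a barrier in free energy (harmonic, 1 atm) above the reactant at its lowest located minimum at ωB97M-V/def2-TZVP//B3LYP-D3(BJ)/def2-SVP in the gas phase that comes to 34.1 kcal/mol. The blind forecast of 33.0 kcal/mol for the barrier in free energy (harmonic, 1 atm) above the reactant at its lowest located minimum at ωB97M-V/def2-TZVP//B3LYP-D3(BJ)/def2-SVP in the gas phase came out 1.1 kcal/mol too low, which counts as a hit.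

Next, how the saddle point is built. Terms, for later me: by bond order is meant the Wiberg bond order in the IAO basis, by charge the IAO charge, at B3LYP-D3(BJ)/def2-SVP. The two bonds to H2 stand at a bond order of 0.43 for H2-C5 at the transition state and a bond order of 0.47 for H2-C2. H2-C5 has covered 46% of the way to its product bond order, and H2-C2 has covered 51% of the way to its product bond order. The two forming and breaking bonds have made 48% of their change in bond order on average. On its position along the path, the blind forecast that the transition state would be central holds: the saddle point is central.

Then the timing of the two bonds to H2. At the transition state, H2-C2 and H2-C5 are about equally far along, and along the path H2-C2 and H2-C5 change together. The path has a single stage. The optimised structure has a single imaginary frequency of 1560i cm-1. Of the stretching of the two forming and breaking bonds in the imaginary mode, H2-C5 makes up 49%.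

Along the carbon chain, the saddle point has a bond order of 1.38 for C2-C1 at the transition state and a bond order of 1.50 for C4-C7. The remaining two chain bonds come in with a bond order of 1.42 for C1-C4 and a bond order of 1.31 for C7-C5.

Charges, each atom beside its own starting value. The migrating atom appears as H2 with a charge of 0.13 e at the reactant end of the path and H2 with a charge of 0.14 e at the transition state. The carbon it leaves appears as C2 with a charge of -0.23 e at the reactant end of the path and C2 with a charge of -0.18 e at the transition state. The carbon it reaches appears as C5 with a charge of -0.14 e at the reactant end of the path and C5 with a charge of -0.20 e at the transition state.

Lengths come at the end of these notes. On the departing side, the path begins with H2-C2 at 1.10 Å at the reactant end of the path and the saddle point has H2-C2 at 1.42 Å at the transition state. The forecast of 1.40 Å for H2-C2 came out 0.02 Å too short, which counts as a hit. On the receiving side, the path ends with H2-C5 at 1.10 Å at the product end of the path and the saddle point has H2-C5 at 1.46 Å at the transition state. The forecast of 1.45 Å for H2-C5 came out 0.01 Å too short, which counts as a hit.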